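`C=C[N:7]=[N+:9]=[N-:3].C[C:6]#[C:5]C1CCC1`

I have to make two bonds in this step, N7-C6 and N3-C5: `C=C[N:7]=[N+:9]=[N-:3].C[C:6]#[C:5]C1CCC1>>C=C[n:7]1[n:9][n:3][c:5](C2CCC2)[c:6]1C`. No bond between two atoms is lost. The azide is `C=C[N:7]=[N+:9]=[N-:3]`. Its chain runs N7, N9, N3. N7 carries the vinyl group. N9 bears the formal positive charge and N3 the formal negative charge. The alkyne is `C[C:6]#[C:5]C1CCC1`. Its triple bond is C6-C5. C6 carries the methyl group. C5 carries the cyclobutyl group. The labels fix the pairing, so N7 goes to C6 and N3 goes to C5. Each new bond joins one end of the nitrogen chain to one end of the triple bond. The vinyl double bond is drawn alike on both sides, and the cyclobutyl group too.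

The product is `C=C[n:7]1[n:9][n:3][c:5](C2CCC2)[c:6]1C`. It holds a five-membered ring of three nitrogens and two carbons. Walking round that ring I pass N7, N9, N3, C5 and C6, then come back to N7. N9 sits between N7 and N3, just as it does in the azide. C6 and C5 stay bonded to each other. N7 keeps the vinyl group, C5 keeps the cyclobutyl group, C6 keeps the methyl group. The drawing shows no formal charge on N9 or N3 now. The step drawn here, read from left to right, is a 1,3-dipolar cycloaddition of an azide to an alkyne.

Good, the structures are settled. I commit to this reading. The conventions come next: energies are given in electronic energy at B3LYP-D3(BJ)/def2-SVP in the gas phase and a barrier is counted from the complex of the two partners, unless something else is named. Also, bond orders are Wiberg bond orders in the IAO basis.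

I take the path from the reactant end and watch two pairs of atoms, N7 with C6 and N3 with C5. I read N7-C6 and N3-C5 here: once 2% of the stretch of the path in which the bonds change lies behind, the electronic energy at B3LYP-D3(BJ)/def2-SVP in the gas phase has come to 15.1 kcal/mol above the complex of the two partners; N7-C6 measures 2.49 Å (bond order 0.06), N3-C5 measures 2.51 Å (0.07).

Where does the transition state lie? The transition state comes at 30% of the stretch of the path in which the bonds change. How high does it stand? The calculation gives a barrier of 20.7 kcal/mol in electronic energy above the complex of the two partners at B3LYP-D3(BJ)/def2-SVP in the gas phase. Beside it I set a barrier of 25.5 kcal/mol in electronic energy above the complex of the two partners at ωB97M-V/def2-TZVP//B3LYP-D3(BJ)/def2-SVP in the gas phase. How far have the two forming bonds come at the transition state? The two forming bonds have made 22% of their change in bond order at the transition state, on average: by that measure (under 40% early, over 60% late) it is early; where it lies on the way, in per cent of the stretch, is another measure. Along the path the bonds change in one stage.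

I read N7-C6 and N3-C5 once more: once 50% of the stretch of the path in which the bonds change lies behind, the electronic energy at B3LYP-D3(BJ)/def2-SVP in the gas phase has come to 14.5 kcal/mol above the complex of the two partners; N7-C6 measures 2.06 Å (bond order 0.48), N3-C5 measures 1.85 Å (0.63). From the point at 50% of that stretch the energy has 79.3 kcal/mol yet to fall to the minimum at the product end of the path. The step has a -64.8 kcal/mol reaction energy in electronic energy between the minima at the two ends of the path at B3LYP-D3(BJ)/def2-SVP in the gas phase.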